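`CO[C-:3]([CH:9]=[CH2:4])[N+:7]#[C:2]C>>CO[C:3]1=[CH:9][CH2:4][C:2](C)=[N:7]1`

`C[C:2]#[N+:7][C-:3](c1cccc(F)c1)[CH:9]=[CH2:4]>>C[C:2]1=[N:7][C:3](c2cccc(F)c2)=[CH:9][CH2:4]1`

Taken from left to right as drawn, the one reaction is a 1,5-electrocyclisation of a C-vinyl nitrile ylide and so is the other.

The methoxy member and the 3-fluorophenyl member share one five-atom chain, running C4, C9, C3, N7, C2, with a methyl group on C2 in each. On the left-hand side that chain is open: a vinyl end, C4 and C9, is attached to C3, C3 is attached to N7, and N7 carries a triple bond to C2. C3 bears a formal negative charge and N7 a formal positive one. The right-hand side of each reaction is a five-membered ring with one nitrogen in it. The new bond is C2-C4, which joins the two ends of the chain. C3-C9 rises to a double bond, and C9-C4 drops to a single bond, leaving C4 as the methylene carbon of the ring. The triple bond at the nitrogen is a double bond on the right, and both formal charges are gone. The one group that changes stands on C3 on both sides. In the methoxy member it is bonded through its oxygen; in the 3-fluorophenyl member it is bonded through a carbon of the benzene ring, with the fluorine at the meta position. C3 is itself an atom whose bonds change, and on the right it is the ring carbon between N7 and C9. C2 and C4, the ends of the new bond, each lie two bonds from C3.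

What is compared throughout is the electronic reaction energy in the gas phase; which member has the lower, that is the more negative, reaction energy is said only for differences above 1.0 kcal/mol; one definition serves both members: right-hand side less left-hand side, taken between the reactant and the product, each at its lowest located minimum; reactants and products keep the structures optimised at B3LYP-D3(BJ)/def2-SVP, at whichever level their energy is computed.

The methoxy member's reaction energy at B3LYP/def2-SVP amounts to -44.9 kcal/mol, the 3-fluorophenyl member's to -42.5 kcal/mol: the methoxy member is lower in reaction energy by 2.4 kcal/mol.

At B3LYP-D3(BJ)/def2-SVP, -45.8 kcal/mol is computed as the reaction energy of the methoxy member, -42.9 kcal/mol as that of the 3-fluorophenyl member; the two differ by 2.9 kcal/mol, with the methoxy member the lower.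

Subtracting the methoxy member's reaction energy from the 3-fluorophenyl member's gives the energy of a formal exchange: the 3-fluorophenyl member's reaction forwards, the methoxy member's backwards.

As the level changes, the methoxy member's reaction energy shifts by -0.9 kcal/mol, the 3-fluorophenyl member's by -0.4 kcal/mol: the difference goes from +2.4 kcal/mol to +2.9 kcal/mol, a change of 0.5 kcal/mol.

For this class the count runs over 112 pairs, which draw on 98 reactions: a pair's difference changes by a median of 0.5 kcal/mol, against 0.9 kcal/mol for a reaction energy alone, both as sizes; in eight pairs out of ten the change is 1.0 kcal/mol or less; a lower member can be named at B3LYP/def2-SVP in 85 pairs: at B3LYP-D3(BJ)/def2-SVP the same member is lower in 77, the other in none, and the call is too close in 8; that count includes this pair.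

Given a further pair from this class, no correction is applied: the difference at B3LYP/def2-SVP is taken over at B3LYP-D3(BJ)/def2-SVP, and eight times out of ten that misses by 1.0 kcal/mol or less; the lower member stays the lower in 77 of 85 pairs that can be ranked; the 0.5 kcal/mol of a difference compares with 0.9 kcal/mol for a reaction energy on its own: larger, though not double; the 1.0 kcal/mol reflects how the differences scatter, not how accurate either level is.

The rule, applied to this pair, misses by 0.5 kcal/mol, within the 1.0 kcal/mol allowed; the methoxy member stays the lower member, at B3LYP/def2-SVP and at B3LYP-D3(BJ)/def2-SVP.

How often such an estimate holds was counted on some computed cases of the class; for further cases it may hold less often.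

B3LYP-D3(BJ)/def2-SVP puts the reaction energies too high: on the same geometries ωB97M-V/def2-TZVP gives -54.4 kcal/mol for the methoxy member and -52.1 kcal/mol for the 3-fluorophenyl member.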